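Take nothing on trust, and start from what is drawn. `O/[CH:3]=[CH:7]\O.C=[CH:14][O:8]N>>C=[CH:14][CH:3](O)[CH:7](O)[O:8]N` is the first reaction, and `C[CH3:9].C=[C:6]=[CH:11][CH:10]=[CH2:1]>>C=[C:6](/[CH:11]=[CH:10]\[CH3:1])[CH2:9]C` is the second reaction.

Begin with the left side of the first reaction. The diol `O/[CH:3]=[CH:7]\O` is a pair of carbons: C3 and C7 are joined by a double bond, each bears a hydroxyl group and a hydrogen, and the hydroxyl groups are drawn cis. Its partner `C=[CH:14][O:8]N` has a vinyl group whose inner carbon, C14, is bonded to O8, and O8 carries an amino group. Four carbons, three oxygens and one nitrogen go in, and a recount of the right side finds the same atoms. The connections are what differ, so check them atom by atom.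

C14 keeps its hydrogen and its double bond to the terminal methylene carbon, yet its neighbour on the right side is C3. C14-O8 breaks and C14-C3 forms. O8 stays bonded to the amino nitrogen, and its new neighbour is C7: O8-C7 forms. C7-C3 drops to a single bond. Recount the two carbons of the diol: C3 now has single bonds to its hydroxyl oxygen, its hydrogen, C7 and C14, and C7 has single bonds to its hydroxyl oxygen, its hydrogen, C3 and O8. Every hydrogen in the drawing stays on the atom that bore it. What stands at the end and was absent at the start is a saturated pair of carbons, with a vinyl group on C3 and the oxygen-bound amino group on C7. At the transition state the reacting atoms make up a ring of four atoms: C14, C3, C7 and O8.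

Each barrier is counted from the separated molecules; all stand at ωB97M-V/def2-TZVP on geometries from B3LYP-D3(BJ)/def2-SVP in the gas phase. Zero-point and thermal terms come from a frequency calculation at B3LYP-D3(BJ)/def2-SVP, at 298.15 K. The barrier of the first reaction, kind by kind, in kcal/mol: 53.5 (electronic energy), 54.0 (with zero-point energy), 52.8 (enthalpy), 67.5 (free energy, harmonic, 1 atm), 65.6 (free energy, low modes after Grimme, 1 M).

Turn to the second reaction, whose drawing bears carbon and hydrogen alone. Ethane `C[CH3:9]` brings C9 with its hydrogen H9, and its other carbon comes along as a methyl group. The partner `C=[C:6]=[CH:11][CH:10]=[CH2:1]` is a chain of five carbons: a terminal methylene carbon double-bonded to C6, C6 double-bonded to C11, C11 single-bonded to C10, and C10 double-bonded to the terminal carbon C1. C6 is the centre of an allene unit, and C10 and C1 make up a vinyl group on C11.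

Now the right side, again atom by atom. The former H9 is bonded to C1, which has become a methyl carbon, and C9 is bonded to C6. C9-H9 breaks, C1-H9 forms and C9-C6 forms. The chain itself has to be recounted too. C6-C11 drops to a single bond, C11-C10 rises to a double bond, and C1-C10 drops to a single bond. The double bond from C6 to the terminal methylene carbon is the same on both sides, and the double bond now drawn between C11 and C10 is cis. The tally can be checked: seven carbons on each side, three double bonds on the left and two on the right. What is there at the end and was absent at the start is an ethyl group on C6 and a methyl group closing the chain at C1. At the transition state the reacting atoms make up a ring of six atoms: C9, C6, C11, C10, C1 and H9.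

The barrier of the second reaction, kind by kind, in kcal/mol: 56.4 (electronic energy), 55.2 (with zero-point energy), 54.2 (enthalpy), 65.9 (free energy, harmonic, 1 atm), 64.2 (free energy, low modes after Grimme, 1 M). Moving the standard state from 1 atm to 1 M lowers both free-energy barriers by 1.9 kcal/mol at 298.15 K (RT ln 24.46): in each reaction two molecules become one saddle point. Apart from the standard state, the last step moves the first reaction's barrier by about 0.0 and the second's by about +0.1 kcal/mol: the low modes' treatment after Grimme.

Back to the drawings, and to what they share. In each reaction a single bond breaks and its two ends land on carbons of an unsaturated partner. Each reaction makes one new carbon-carbon bond. The other bond that forms is of the same kind as the one that breaks: carbon-oxygen in the first reaction, carbon-hydrogen in the second reaction. The landing sites are placed differently. In the first reaction they are C3 and C7, joined directly. In the second reaction they are C6 and C1, the outer atoms of a run of four carbons. Set the two groups of changing bonds next to each other and look at where hydrogen appears: one or more of the bonds that form or break in the second reaction end at a hydrogen atom, in the first reaction none does; both start from two molecules and end as one; the two are paired because their electronic barriers lie within 5.0 kcal/mol, their heavy atoms within three, they share no molecule and are not of one class. In electronic energy the second reaction's barrier is the higher by 2.9 kcal/mol; in free energy (low modes after Grimme, 1 M) the first reaction's is, by 1.4 kcal/mol: the order has turned round. Zero-point energy changes the first reaction's barrier less the second's by +1.7, the step to enthalpy by -0.2, the step to free energy by +3.0 and the last step by -0.2 kcal/mol; a plus raises the first reaction's barrier against the second's. No other step moves the gap as far as the step to free energy does; in 42 of every 100 pairs of this kind (a hydrogen at the changing bonds in one reaction alone; both from two molecules to one) chosen as this one is, computed alike, in which one step leads at all, the same step leads. From enthalpy to free energy (harmonic, 1 atm) the first reaction's barrier shifts by +14.7 and the second reaction's by +11.7 kcal/mol; 3.0 kcal/mol lies between the two steps, and the higher one is the first reaction's. The first reaction: translation +10.8, rotation +5.8, vibrations -1.9 kcal/mol: together the step of +14.7 kcal/mol from enthalpy to free energy (harmonic, 1 atm). The second reaction's step from enthalpy to free energy (harmonic, 1 atm), +11.7 kcal/mol, by its parts: +10.5 from translation, +4.0 from rotation, -2.8 kcal/mol from vibrations. 2.1 kcal/mol from the motion of whole molecules (translation and rotation) and, the same way, 0.9 kcal/mol from the vibrations make up the gap between the two steps; in 82 of 100 pairs of this kind in which this step leads the larger of the two differences comes from the motion of whole molecules. The zero-point step is the lower where a hydrogen is among the atoms whose bonds form or break, as in 67 of 100 pairs of this kind; here every pair of the kind is counted, whichever step leads, and only the two zero-point steps are compared.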